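`[CH2:3]=[CH:1][CH:9]=[CH2:5].C[C:8](C)=[CH:7]C(=O)C(F)(F)F`

I start with the ring of reacting atoms at the saddle point, six of them, C3, C1, C9, C5, C7 and C8, in this step: `[CH2:3]=[CH:1][CH:9]=[CH2:5].C[C:8](C)=[CH:7]C(=O)C(F)(F)F>>C[C:8]1(C)[CH2:3][CH:1]=[CH:9][CH2:5][C@@H:7]1C(=O)C(F)(F)F`. The step drawn here, read from left to right, is a Diels-Alder reaction. I read the drawing. C3 and C5 are the methylene ends of the four-carbon chain. C8 carries two methyl groups. C7 carries the trifluoroacetyl group. C3-C8 forms, and C5-C7 forms. C1-C9 rises to a double bond. C3-C1 drops to a single bond. C9-C5 drops to a single bond. C8-C7 drops to a single bond. The transition state is endo, with the carbonyl of the trifluoroacetyl group s-cis to the C8-C7 double bond.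

I settle the geometries once. The saddle point and the minima on both sides come from B3LYP-D3(BJ)/def2-SVP in gas phase. Every other level is a single point on those structures. Now my questions. How high is the barrier at each level? What reaction energy does each level give? How far does each barrier lie from the one at the geometry's own level?

I need the convention before any number. Energies are given in electronic energy at B3LYP-D3(BJ)/def2-SVP in the gas phase and a barrier is counted from the separated molecules, unless something else is named.

I begin at the geometry's own level, where the calculation puts the step at a 13.2 kcal/mol barrier at B3LYP-D3(BJ)/def2-SVP in the gas phase, in electronic energy, above the separated molecules. I keep the basis set and take the next level, which shows a 25.3 kcal/mol barrier at B3LYP/def2-SVP//B3LYP-D3(BJ)/def2-SVP in the gas phase, in electronic energy, above the separated molecules. A new functional and a new basis set come next, with a 16.6 kcal/mol barrier at M06-2X/6-311+G(d,p)//B3LYP-D3(BJ)/def2-SVP in the gas phase, in electronic energy, above the separated molecules. On that basis set I change the functional and find a 19.1 kcal/mol barrier at ωB97X-D/6-311+G(d,p)//B3LYP-D3(BJ)/def2-SVP in the gas phase, in electronic energy, above the separated molecules. Now I change the basis set alone, and this level shows a 21.2 kcal/mol barrier at ωB97X-D/def2-TZVP//B3LYP-D3(BJ)/def2-SVP in the gas phase, in electronic energy, above the separated molecules.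

Now the reaction energies, in the same order. The geometry's own level shows a reaction energy of -39.5 kcal/mol at B3LYP-D3(BJ)/def2-SVP in the gas phase, in electronic energy, between the separate, relaxed molecules of the two sides. The next single point has a reaction energy of -28.6 kcal/mol at B3LYP/def2-SVP//B3LYP-D3(BJ)/def2-SVP in the gas phase, in electronic energy, between the separate, relaxed molecules of the two sides. After it I find a reaction energy of -42.2 kcal/mol at M06-2X/6-311+G(d,p)//B3LYP-D3(BJ)/def2-SVP in the gas phase, in electronic energy, between the separate, relaxed molecules of the two sides. The level after that has a reaction energy of -42.5 kcal/mol at ωB97X-D/6-311+G(d,p)//B3LYP-D3(BJ)/def2-SVP in the gas phase, in electronic energy, between the separate, relaxed molecules of the two sides. The final single point shows a reaction energy of -40.4 kcal/mol at ωB97X-D/def2-TZVP//B3LYP-D3(BJ)/def2-SVP in the gas phase, in electronic energy, between the separate, relaxed molecules of the two sides.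

Back to the barriers. I set each one against the barrier at the geometry's own level, keeping the order. First, going from B3LYP-D3(BJ)/def2-SVP to B3LYP/def2-SVP//B3LYP-D3(BJ)/def2-SVP, in electronic energy in the gas phase, raises the barrier, counted from the separated molecules, by 12.1 kcal/mol. Next, going from B3LYP-D3(BJ)/def2-SVP to M06-2X/6-311+G(d,p)//B3LYP-D3(BJ)/def2-SVP, in electronic energy in the gas phase, raises the barrier, counted from the separated molecules, by 3.4 kcal/mol. Then, going from B3LYP-D3(BJ)/def2-SVP to ωB97X-D/6-311+G(d,p)//B3LYP-D3(BJ)/def2-SVP, in electronic energy in the gas phase, raises the barrier, counted from the separated molecules, by 5.9 kcal/mol. Finally, going from B3LYP-D3(BJ)/def2-SVP to ωB97X-D/def2-TZVP//B3LYP-D3(BJ)/def2-SVP, in electronic energy in the gas phase, raises the barrier, counted from the separated molecules, by 8.0 kcal/mol.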